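`CCC/[C:3](C)=[S+:2]/[O-:9].c1coc([C:7]#[CH:1])n1>>CCC[C@@:3]1(C)[S:2][O:9][CH:1]=[C:7]1c1ncco1`

`CCC/[C:3](C)=[S+:2]/[O-:9].CC(C)[C:7]#[CH:1]>>CCC[C@@:3]1(C)[S:2][O:9][CH:1]=[C:7]1C(C)C`

The two reactions drawn here belong to one class: read from left to right, each is a 1,3-dipolar cycloaddition of a sulfine (a thiocarbonyl oxide) to an alkyne.

The sulfine stays the same in both reactions: C3 carries a methyl and a propyl group and is double-bonded to S2, and S2 carries O9, with a positive charge drawn on sulfur and a negative charge on oxygen. Its partner is a terminal alkyne in both cases, with the hydrogen on C1 and the varied group on C7. The oxazol-2-yl member uses `[CH:1]#[C:7]c1ncco1`, and the isopropyl member uses `[CH:1]#[C:7]C(C)C`. For both members, C3-C7 forms and O9-C1 forms in the same step. C3-S2 drops to a single bond, C7-C1 drops to a double bond, and no bond is drawn as breaking. The one change is the group on C7, an atom that gains a bond. In the oxazol-2-yl member, that group is a five-membered ring holding oxygen and nitrogen, joined through the carbon between them. In the isopropyl member, it is a branched three-carbon group joined through its central carbon. Each product is a neutral five-membered ring running C3, S2, O9, C1, C7, with methyl and propyl on C3 and the varied group on C7.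

The energies at both levels rest on the geometries optimised at B3LYP-D3(BJ)/def2-SVP; both members' barriers are counted from the separated molecules; which barrier is the lower is said only for gaps over 1.0 kcal/mol; all barriers here are electronic energies in the gas phase.

At B3LYP-D3(BJ)/def2-SVP the barrier is 8.7 kcal/mol for the oxazol-2-yl member and 15.9 kcal/mol for the isopropyl member; the oxazol-2-yl member's is the lower by 7.2 kcal/mol.

At ωB97M-V/def2-TZVP, the oxazol-2-yl member has a barrier of 19.7 kcal/mol and the isopropyl member one of 26.1 kcal/mol: the two lie 6.4 kcal/mol apart, and the oxazol-2-yl member has the lower barrier.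

The barriers move by +11.0 kcal/mol for the oxazol-2-yl member and by +10.2 kcal/mol for the isopropyl member between B3LYP-D3(BJ)/def2-SVP and ωB97M-V/def2-TZVP; the isopropyl member's barrier less the oxazol-2-yl member's makes a gap of +7.2 kcal/mol before the change and of +6.4 kcal/mol after, a move of 0.8 kcal/mol.

Among 562 counted pairs that 457 reactions of the class form, a single barrier moves by a median of 10.3 kcal/mol, the gap of a pair by a median of 0.5 kcal/mol, signs left aside; eight of ten gaps stay within 1.1 kcal/mol; 276 of the pairs have a gap that is called at B3LYP-D3(BJ)/def2-SVP: at ωB97M-V/def2-TZVP the order is kept in 214 of these, turned round in none and too close to call in 62; this pair is among those counted.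

Should a further pair of this class come up, the gap at B3LYP-D3(BJ)/def2-SVP stands for the gap at ωB97M-V/def2-TZVP, give or take 1.1 kcal/mol in eight cases of ten; against a gap's 0.5 kcal/mol, a barrier's own median move is 10.3 kcal/mol: twice as much or more; what is counted is what the change of level does to a pair's gap, not the error of either level.

This pair's own move of the gap, 0.8 kcal/mol, lies within the 1.1 kcal/mol that covers eight cases of ten; the pair's order holds: the oxazol-2-yl member has the lower barrier at B3LYP-D3(BJ)/def2-SVP and at ωB97M-V/def2-TZVP.

How often such an estimate holds was counted on some computed cases of the class; for further cases it may hold less often.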